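The forecaster pictured one ordinary primary alcohol and one ordinary aldehyde meeting in `CCC[CH2:5][OH:8].c1cc(C[CH:7]=[O:4])co1>>CCC[CH:5]=[O:8].c1cc(C[CH2:7][OH:4])co1`. As drawn, from left to right, this step is an uncatalysed transfer of two hydrogens from an alcohol to a carbonyl group. Partner A is `CCC[CH2:5][OH:8]`, which bears O8, H5, C5 and H8, and partner B is `[O:4]=[CH:7]Cc1ccoc1`, which bears O4 and C7.

Read off the drawing, H5 leaves C5 for C7 and H8 leaves O8 for O4. H5-C5 and O8-H8 break, while H5-C7 and H8-O4 form. C5-O8 rises to a double bond and C7-O4 drops to a single bond. The propyl chain stays on C5, and a methylene group links C7 to the furan ring. As drawn, the propyl chain and the furan ring come through the step unchanged.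

The forecaster pictured both hydrogens in flight at once. It judged the propyl chain on C5 a plain alkyl group that would neither help nor hinder. The furan ring, one carbon removed from the carbonyl, was thought to act on C7 only weakly. The forecaster reasoned that trading one alcohol and one aldehyde for another pair of the same type should leave the energy nearly unchanged. It expected a central transition state from that balance. H5 should sit roughly midway between C5 and C7, and the forecaster expected the H5-C5 distance to be the shorter of the two. The forecaster assumed the partners would get no help from a metal or an acid. It reasoned that this lack of help should be paid for in the barrier above the complex.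

A chemist looks first at where the two moving hydrogens stand. The alcohol carbon starts with an H5-C5 distance of 1.11 Å at the reactant end of the path, and the saddle point has an H5-C5 distance of 1.36 Å at the transition state. The forecast of 1.35 Å for H5-C5 was 0.01 Å too short, which counts as a hit. On the receiving carbon, the new alcohol shows an H5-C7 distance of 1.11 Å at the product end of the path, and the saddle point has an H5-C7 distance of 1.34 Å at the transition state. The forecast of 1.40 Å for H5-C7 was 0.06 Å too long, which counts as a hit.

The oxygen side comes next. H8 begins with an O8-H8 distance of 0.97 Å at the reactant end of the path, and the saddle point has an O8-H8 distance of 1.17 Å at the transition state and an H8-O4 distance of 1.21 Å. The new alcohol group at O4 shows an H8-O4 distance of 0.97 Å at the product end of the path. The vibration that crosses the saddle point comes with a single imaginary frequency of 1509i cm-1.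

Lengths give one view of the saddle point, and bond orders give another. Bond orders are Wiberg bond orders in the IAO basis and charges are IAO charges, at B3LYP-D3(BJ)/def2-SVP. For the two bonds being broken, the bond order of H5-C5 at the transition state, 0.45, and that of O8-H8, 0.46, are about the same. For the two being made, the bond order of H8-O4 at the transition state, 0.42, is smaller than that of H5-C7, 0.48. The two carbon-oxygen bonds stand at a bond order of 1.31 for C5-O8 at the transition state and a bond order of 1.32 for C7-O4.

How far has each hydrogen moved? H5-C5 has made 52% of its change in bond order, and H5-C7 has made 51% of its change in bond order. H5-C5 and H5-C7 are about equally far along at the transition state. On the oxygen side, O8-H8 has made 45% of its change in bond order at the transition state, and H8-O4 has made 46% of its change in bond order. At the transition state, H8-O4 and O8-H8 are about equally far along. Along the path H5-C5 and O8-H8 change together, and the path runs in one stage. The four bonds show a synchronicity of 0.96 at the transition state. On average the four forming and breaking bonds stand at 49% of their change in bond order at the transition state. The blind forecast that the transition state would be central holds: the transition state is central.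

Now the traffic between the two molecules. Partner A has given up 0.22 e of charge at the transition state, and partner B has taken up 0.22 e of charge at the transition state. The orbitals on offer are the HOMO of partner A at -7.2 eV at B3LYP-D3(BJ)/def2-SVP and the LUMO of partner B at -0.8 eV at B3LYP-D3(BJ)/def2-SVP. The gap from the HOMO of partner A to the LUMO of partner B at B3LYP-D3(BJ)/def2-SVP, 6.4 eV, is smaller than the gap from the HOMO of partner B to the LUMO of partner A at B3LYP-D3(BJ)/def2-SVP, 7.9 eV.

Energies come last. Unless something else is named, an energy here is an electronic energy at B3LYP-D3(BJ)/def2-TZVP on geometries from B3LYP-D3(BJ)/def2-SVP in the gas phase and a barrier is counted from the complex of the two partners. Between the two ends of the path lies a reaction energy of -0.6 kcal/mol between the minima at the two ends of the path, in electronic energy at B3LYP-D3(BJ)/def2-TZVP//B3LYP-D3(BJ)/def2-SVP in the gas phase. Each partner must be bent out of shape to reach the saddle point, and that has a price. The electronic distortion energy of partner B at B3LYP-D3(BJ)/def2-SVP in the gas phase, 16.7 kcal/mol, is smaller than that of partner A, 46.1 kcal/mol. The 46.1 kcal/mol of electronic energy to distort partner A, the 16.7 kcal/mol of electronic energy to distort partner B and the electronic interaction energy of -45.3 kcal/mol between them add up to the barrier of 17.5 kcal/mol in electronic energy above the separated molecules at B3LYP-D3(BJ)/def2-SVP in the gas phase. The figure a chemist wants in the end is a 29.5 kcal/mol barrier above the complex of the two partners, in electronic energy at B3LYP-D3(BJ)/def2-TZVP//B3LYP-D3(BJ)/def2-SVP in the gas phase. The blind forecast of 39.0 kcal/mol for the barrier in electronic energy above the complex of the two partners at B3LYP-D3(BJ)/def2-TZVP//B3LYP-D3(BJ)/def2-SVP in the gas phase was 9.5 kcal/mol too high.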